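Start at the reactant end of the path, before any bond has started to change, and take the step as drawn: `CO[C:5]1=[N:6][C@H:8](c2cc(F)cc(F)c2)[CH2:2]1>>CO[C:5](/[N:6]=[CH:8]/c1cc(F)cc(F)c1)=[CH2:2]`. The left-hand molecule, `COC1=N[C@H](c2cc(F)cc(F)c2)C1`, is a ring of four atoms, three carbons and one nitrogen, with a carbon-nitrogen double bond in it. The right-hand molecule, `C=C(/N=C/c1cc(F)cc(F)c1)OC`, is an open chain. As drawn, from left to right, this step is a four-electron ring opening of a 1-azetine.

Walk round the ring by its labels. C5 carries the methoxy group and is double-bonded to N6. N6 carries no group of its own, and it is single-bonded to C8. C8 carries one hydrogen and the aryl ring, a phenyl with two fluorine atoms, both meta to C8, and it is a stereocentre as drawn. C2 is the methylene group of the ring, with its two hydrogens, and it links C8 back to C5.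

Now read across to the product. The one bond that breaks is C2-C8, the single bond between the methylene carbon and the carbon that bears the aryl ring. Nothing new forms between atoms that were apart in the reactant: the other changes all sit on bonds already there. C2-C5 rises to a double bond. N6-C8 rises to a double bond. C5-N6 drops to a single bond.

In the product the chain runs C2, C5, N6, C8, with a double bond at each end of it and a single bond in the middle. C2 is a methylene end with its two hydrogens. C5 keeps the methoxy group. C8 keeps its hydrogen and the difluorophenyl ring, and the stereocentre of the reactant is gone: the product is drawn with one defined geometry about N6-C8. Every group that sat on a reacting atom in the reactant sits on the same atom in the product.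

A bond's progress is the share made of its change in Wiberg bond order from end to end of the path; the energies, electronic, in the gas phase, at B3LYP-D3(BJ)/def2-SVP, count from the minimum at the reactant end of the path. 29.5 kcal/mol up to the saddle point, -0.6 kcal/mol from end to end of the path. At the saddle point C2-C8 measures 2.17 Å (bond order 0.53). 49%: so far the breaking bond has come at the saddle point; over 284 steps of the class, computed alike, the median is 46%, and the middle eight tenths run from 44% to 50%: this step lies at the upper edge of that span, within a point of its end. These steps split at their median reaction energy, -6.2 kcal/mol: the more downhill half has its saddle points at a median of 45%, the other half at 47%: in this class the bonds have come less far at the saddle points of the more downhill steps; this step is of the less downhill half. Three classes computed alike, in the order of their median reaction energies, each with that median and with the median of how far the bonds have come at its saddle points: a 1,3-dipolar cycloaddition of an azimine to an alkyne, 158 steps: -51.5 kcal/mol, 30%; a 1,3-dipolar cycloaddition of a nitrone to an alkene, 415 steps: -20.9 kcal/mol, 39%; this step's class, 284 steps: -6.2 kcal/mol, 46%. Eight of ten or more of the steps of this step's class keep within 4 points of its median; allow for as much on a next step of the class; less far the more downhill that next step is. With the geometries unchanged, a better level, ωB97M-V/def2-TZVP, gives this step a barrier of 34.8 kcal/mol and a reaction energy of +6.0 kcal/mol. In electronic energy the step is therefore uphill, not downhill. At ωB97M-V/def2-TZVP the median reaction energy for this step's class would be about -1 kcal/mol in place of -6.2 kcal/mol.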